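The groups at the reacting atoms can be read off the drawn reaction: `O=[C:9]([CH:6]=[N+:5]=[N-:4])[CH2:3]Cc1cccc(Cl)c1>>[N:4]#[N:5].O=[C:9]=[CH:6][CH2:3]Cc1cccc(Cl)c1`. On the left stands `[N-:4]=[N+:5]=[CH:6][C:9](=O)[CH2:3]Cc1cccc(Cl)c1`, and five of its atoms carry labels that matter here. C9 is a carbonyl carbon: it bears the oxygen and has two carbon neighbours, C6 and C3. C6 bears one hydrogen and the diazo group, in which N5 has the formal plus charge and N4 the formal minus charge. C3 is a methylene carbon with two hydrogens. Its other neighbour is a second methylene carbon, and that carbon is attached to a benzene ring with a chlorine in the meta position. The chlorine and the ring atoms bear no labels.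

As drawn, from left to right, this step is a Wolff rearrangement.

What happens to the nitrogen atoms? C6-N5 breaks. N4 and N5 stay bonded to each other and leave as dinitrogen, `[N:4]#[N:5]`, and N5-N4 is the triple bond of that small molecule.

What happens to the chain? C3 changes its partner. C3-C9 breaks, and C3-C6 forms as the new bond. C3 keeps its two hydrogens and takes the rest of the chain with it: the second methylene carbon and the chlorinated aryl group go along, and the drawing shows no change in them.

What remains at C6 and C9? C9-C6 rises to a double bond. The oxygen stays on C9 in the same step, and C9 ends with two neighbours, the oxygen and C6, with a double bond to each. That makes the organic product, `O=[C:9]=[CH:6][CH2:3]Cc1cccc(Cl)c1`, a ketene. Its C6 bears the hydrogen it started with, and C3 now stands on C6.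

How does the count of bonds come out? One bond forms, C3-C6, and two break, C3-C9 and C6-N5. The other two bonds on the list, C9-C6 and N5-N4, change in order alone. One molecule goes in and two come out.

Counted from the minimum at the reactant end of the path, the energies are electronic, at B3LYP-D3(BJ)/def2-SVP in the gas phase; how far a bond has come is measured by the share made of its change in Wiberg bond order from end to end of the path. The step has a barrier of 44.3 kcal/mol and a reaction energy of -23.8 kcal/mol. The saddle point has C3-C6 at 2.22 Å (bond order 0.18), C3-C9 at 1.60 Å (bond order 0.79) and C6-N5 at 2.18 Å (bond order 0.22).

40%: so far, on the mean, the three forming and breaking bonds have come at the saddle point; over 90 steps of the class, computed alike, the median is 40%, and the middle eight tenths run from 39% to 41%: this step lies at that median. These steps split at their median reaction energy, -23.2 kcal/mol: the more downhill half has its saddle points at a median of 40%, the other half at 40%: in this class the two halves do not part clearly; this step is of the more downhill half. Over 87 classes computed alike the classes' saddle points lie at a median of 27% in the most downhill third of the classes, by their median reaction energies (-107.9 kcal/mol to -31.5 kcal/mol), of 39% in the middle third and of 51% in the third at the uphill end (-9.5 kcal/mol to +39.7 kcal/mol); this step's class, at -23.2 kcal/mol, stands in the middle third; for related steps textbooks know this direction, the more downhill the earlier the saddle point, as the Hammond postulate. On the same geometries the more reliable ωB97M-V/def2-TZVP gives this step a barrier of 34.3 kcal/mol and a reaction energy of -33.5 kcal/mol. At ωB97M-V/def2-TZVP the median reaction energy for this step's class would be about -33 kcal/mol in place of -23.2 kcal/mol.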